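I start with the two partners as drawn: `N#CC[C:5]#[N+:3][S-:7]` and `C[C:4](c1ncco1)=[O:6]`. In the nitrile sulfide, C5 carries a methylene group, and that methylene group bears a cyano group. C5 is triply bonded to N3, which has a positive formal charge. N3 holds S7, which has a negative formal charge. In the carbonyl partner, C4 carries a methyl group and a five-membered ring with one oxygen and one nitrogen in it. C4 is doubly bonded to O6.

Now I write the whole reaction: `N#CC[C:5]#[N+:3][S-:7].C[C:4](c1ncco1)=[O:6]>>C[C@@:4]1(c2ncco2)[C:5](CC#N)=[N:3][S:7][O:6]1`. Two bonds form, C5-C4 and S7-O6. C4-O6 drops to a single bond. C5-N3 is triple on the left and double on the right. The product holds a new five-membered ring of two carbons, one nitrogen, one sulfur and one oxygen.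

The step drawn here, read from left to right, is a 1,3-dipolar cycloaddition of a nitrile sulfide to a carbonyl group. This way round is one of two ways in which these two partners could add; calculation alone does not settle which way such partners take in an experiment.

I have three questions. How high is the barrier? From which starting point do I count it? How far does the number move when I change the level?

I fix the setting before I touch an energy: the setting, unless another is named: electronic energy, ωB97M-V/def2-TZVP//B3LYP-D3(BJ)/def2-SVP, the gas phase, with a barrier measured from the separated molecules. For this saddle point the calculation gives a 13.8 kcal/mol barrier at ωB97M-V/def2-TZVP//B3LYP-D3(BJ)/def2-SVP in the gas phase, in electronic energy, above the separated molecules.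

That count begins with the two molecules apart. The partners also form a complex at the reactant end of the path, and that minimum is a second starting point. From there I get a 22.7 kcal/mol barrier at ωB97M-V/def2-TZVP//B3LYP-D3(BJ)/def2-SVP in the gas phase, in electronic energy, above the complex of the two partners. I can also set the two zeros against each other at the level of the geometry. Counted from the complex of the two partners the barrier in electronic energy at B3LYP-D3(BJ)/def2-SVP in the gas phase is 11.4 kcal/mol higher than counted from the separated molecules. Keep basis-set superposition in mind: with a double-zeta basis, partners that sit close use each other's basis functions, so the complex and the saddle point both come out a few kcal/mol too low relative to the separated molecules.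

Now I hold the structures still and change only the level. The barrier in electronic energy above the separated molecules in the gas phase, always with the saddle point and the minima on both sides as optimised at B3LYP-D3(BJ)/def2-SVP, comes to 10.6 kcal/mol at B3LYP-D3(BJ)/def2-SVP, 11.2 kcal/mol at B3LYP-D3(BJ)/6-31G(d), 13.3 kcal/mol at B3LYP-D3(BJ)/def2-TZVP, 11.1 kcal/mol at PBE0-D3(BJ)/def2-TZVP and 13.8 kcal/mol at ωB97M-V/def2-TZVP.

I take the shifts one at a time, each against the level of the geometry. The functional stays the same in the next two cases, and the basis changes. Going from B3LYP-D3(BJ)/def2-SVP to B3LYP-D3(BJ)/6-31G(d)//B3LYP-D3(BJ)/def2-SVP, in electronic energy in the gas phase, moves the barrier, counted from the separated molecules, by 0.6 kcal/mol: the two values count as about the same. Going from B3LYP-D3(BJ)/def2-SVP to B3LYP-D3(BJ)/def2-TZVP//B3LYP-D3(BJ)/def2-SVP, in electronic energy in the gas phase, raises the barrier, counted from the separated molecules, by 2.7 kcal/mol. Then the functional changes too. Going from B3LYP-D3(BJ)/def2-SVP to PBE0-D3(BJ)/def2-TZVP//B3LYP-D3(BJ)/def2-SVP, in electronic energy in the gas phase, moves the barrier, counted from the separated molecules, by 0.5 kcal/mol: the two values count as about the same.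

Where does the step lead? I note a reaction energy of -19.3 kcal/mol at ωB97M-V/def2-TZVP//B3LYP-D3(BJ)/def2-SVP in the gas phase, in electronic energy, between the minima at the two ends of the path. I also note a reaction energy of -4.8 kcal/mol at B3LYP-D3(BJ)/def2-SVP in the gas phase, in electronic energy, between the minima at the two ends of the path.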